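What is happening in this step, and what should I allow for when the barrier of a step like it comes from a different kind of calculation?

Let us begin with the groups on and next to the reacting atoms, which can be read from the drawing: `N[C:6]([C:5](=O)O)=[C:3](N)[NH2:1]>>O=[C:5](O)[NH2:1].N[C:6]#[C:3]N`. In this step a carbon-nitrogen bond forms, a carbon-carbon bond breaks, a carbon-nitrogen bond breaks and a carbon-carbon double bond becomes a triple bond; the steps of its class, steps that start from one molecule, taken from a public data set and computed anew, all share this pattern of bonds between the same elements. Of a structure only the changing bonds, and which of them have an atom in common, decide on membership; 10 non-hydrogen atoms is the largest member's size.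

Take the reactant, `N[C:3]([NH2:1])=[C:6](N)[C:5](=O)O`, a single open-chain molecule. C3 and C6 are the two carbons of its double bond. C3 bears two amino groups, and the nitrogen of one of them is N1. C6 bears the third amino group and the carboxylic acid group, whose carbon is C5. N1 and C5 are not bonded to each other in the reactant; the path between them runs through C3 and C6. In this step C5-N1 forms, C5-C6 breaks and C3-N1 breaks. C3, N1, C5 and C6 are the four atoms of the ring at the saddle point. Two molecules come out. One product, `[NH2:1][C:5](=O)O`, is carbamic acid, with N1 on C5 in the place of C6. In the other, `N[C:6]#[C:3]N`, C6-C3 is a triple bond, and each of these two carbons bears one amino group.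

Electronic energies in the gas phase, barriers from the minimum at the reactant end of the path; both levels on geometries from B3LYP-D3(BJ)/def2-SVP. +0.3 kcal/mol: by so much this step's barrier moves from B3LYP/def2-SVP, 83.1 kcal/mol, to B3LYP-D3(BJ)/def2-SVP, 83.4 kcal/mol. For that change the class's median is -0.1 kcal/mol over 56 steps computed alike; eight of ten lie between -1.1 kcal/mol and +0.5 kcal/mol; this step lies inside that span. In the median the class hardly moves, by -0.1 kcal/mol: what matters is the allowance; for a next step of this class computed alike, add the class's median to its barrier at B3LYP/def2-SVP and allow 1.0 kcal/mol either way for the barrier at B3LYP-D3(BJ)/def2-SVP: of the steps counted, eight of ten or more bear that out. For this step the sum of 83.1 kcal/mol and the median is 83.0 kcal/mol; the barrier at B3LYP-D3(BJ)/def2-SVP is 83.4 kcal/mol, 0.4 kcal/mol away, within the allowance; without the median the distance is 0.3 kcal/mol; for this one step adding the median widens the miss. This step belongs to the 56 steps counted.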